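What changes in this step, atom by atom, and how far can its result be carried to a further step of its kind?

Start with the drawing, `COC(=O)[CH:8]=[N+:7]=[N-:4].COC[CH:9]=[S:6]>>COC[C@@H:9]1[N:4]=[N:7][C@@H:8](C(=O)OC)[S:6]1`, in which a methyl ester group and one hydrogen sit on C8, while a methoxymethyl group and one hydrogen sit on C9. The step drawn here, read from left to right, is a 1,3-dipolar cycloaddition of a diazo compound to a thiocarbonyl group.

The diazo compound on the left has a chain of three atoms, C8, N7 and N4, with a formal positive charge on the middle atom, N7, and a formal negative charge on the terminal atom, N4. Its partner on the right is a thioaldehyde, with a double bond between C9 and S6. The product is one neutral molecule, a ring of five atoms that runs from C9 through N4, N7, C8 and S6 back to C9, with a double bond between N4 and N7. Two bonds are new on this side: C8-S6 joins the diazo carbon to sulfur, and N4-C9 joins the terminal nitrogen to the thiocarbonyl carbon. C8-N7 drops to a single bond, and S6-C9 drops to a single bond. In the ring, C8 has the ester group, hydrogen, N7 and S6 as its four neighbours, and C9 has the methoxymethyl group, hydrogen, N4 and S6.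

Both levels are run on one set of geometries, from B3LYP-D3(BJ)/def2-SVP; the comparison is of electronic energies in the gas phase; a reaction energy is the difference between the separate, relaxed molecules of the two sides. For this step the calculation gives a reaction energy of -26.0 kcal/mol at B3LYP-D3(BJ)/def2-SVP and of -30.8 kcal/mol at ωB97M-V/def2-TZVP; that is a shift of -4.8 kcal/mol. Within the class, over 71 counted steps, shifts run from -6.2 kcal/mol to -4.2 kcal/mol in eight cases of ten, with a median of -5.2 kcal/mol; this step, one of those counted, lies inside that span. For a further step of this class, take 5.2 kcal/mol off the value at B3LYP-D3(BJ)/def2-SVP, and the result estimates that step's reaction energy at ωB97M-V/def2-TZVP, with a margin of 1.0 kcal/mol, as far as that span reaches from the median; it is the shift's spread that the margin measures: how near either level comes to the true value is another matter. This step by the rule: -26.0 kcal/mol less 5.2 kcal/mol comes to -31.2 kcal/mol, where ωB97M-V/def2-TZVP gives -30.8 kcal/mol, a gap of 0.4 kcal/mol, inside the margin.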